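The furan ring of `c1ccc(-[c:2]2o[cH:7][cH:1][cH:9]2)cc1` carries a phenyl group on C2, and C7, on the other side of the ring oxygen, carries a hydrogen. The partner `C/[CH:6]=[CH:4]\C=O` has a methyl group on C6 and a formyl group on C4. Each end of its double bond holds one substituent and one hydrogen. The two ends of the furan differ from each other, and the two ends of the alkene do too. The step as drawn is `c1ccc(-[c:2]2o[cH:7][cH:1][cH:9]2)cc1.C/[CH:6]=[CH:4]\C=O>>C[C@H:6]1[C@:2]2(c3ccccc3)O[C@@H:7]([CH:1]=[CH:9]2)[C@H:4]1C=O`. As drawn, from left to right, this step is a Diels-Alder reaction.

Reading across the arrow, C2-C6 and C7-C4 are the two new bonds. The carbon with the phenyl group joins the carbon with the methyl group, and the ring carbon with the hydrogen joins the carbon with the formyl group. C6-C4 drops to a single bond, C9-C1 rises to a double bond, and C2-C9 and C1-C7 drop to single bonds. The product holds a ring of six carbons, C2, C6, C4, C7, C1 and C9, with the oxygen bridging C2 and C7.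

The saddle point between the two sides was found at B3LYP-D3(BJ)/def2-SVP, and the minima on both sides were optimised at that level too. Its reacting atoms form a ring of six atoms, and its shape is endo. Every other level here is a single point on those geometries.

How high is the barrier to this saddle point? What energy separates the two sides? And how far do those two numbers differ from level to level? Unless something else is named, barriers are counted from the separated molecules and given in electronic energy, in the gas phase, at B3LYP-D3(BJ)/def2-SVP.

For this step the calculation gives a 17.6 kcal/mol barrier above the separated molecules, in electronic energy at B3LYP-D3(BJ)/def2-SVP in the gas phase. Between the two sides it has a -2.2 kcal/mol reaction energy between the separate, relaxed molecules of the two sides, in electronic energy at B3LYP-D3(BJ)/def2-SVP in the gas phase.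

Now the same structures go to M06-2X/6-31G(d), a different functional with a different basis set. The saddle point here stands at a 16.3 kcal/mol barrier above the separated molecules, in electronic energy at M06-2X/6-31G(d)//B3LYP-D3(BJ)/def2-SVP in the gas phase. For the two sides, these single points have a -10.1 kcal/mol reaction energy between the separate, relaxed molecules of the two sides, in electronic energy at M06-2X/6-31G(d)//B3LYP-D3(BJ)/def2-SVP in the gas phase. From B3LYP-D3(BJ)/def2-SVP to M06-2X/6-31G(d)//B3LYP-D3(BJ)/def2-SVP the barrier, counted from the separated molecules, falls by 1.3 kcal/mol; both barriers are in electronic energy in the gas phase.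

Next, the basis set alone changes, which leads to M06-2X/def2-TZVP. The saddle point now comes with a 19.6 kcal/mol barrier above the separated molecules, in electronic energy at M06-2X/def2-TZVP//B3LYP-D3(BJ)/def2-SVP in the gas phase. The two sides come to a -5.7 kcal/mol reaction energy between the separate, relaxed molecules of the two sides, in electronic energy at M06-2X/def2-TZVP//B3LYP-D3(BJ)/def2-SVP in the gas phase. From B3LYP-D3(BJ)/def2-SVP to M06-2X/def2-TZVP//B3LYP-D3(BJ)/def2-SVP the barrier, counted from the separated molecules, rises by 2.0 kcal/mol; both barriers are in electronic energy in the gas phase.

The basis set then stays and the functional changes, which brings in PBE0-D3(BJ)/def2-TZVP. The saddle point carries a 15.9 kcal/mol barrier above the separated molecules, in electronic energy at PBE0-D3(BJ)/def2-TZVP//B3LYP-D3(BJ)/def2-SVP in the gas phase. Between the two sides stands a -8.4 kcal/mol reaction energy between the separate, relaxed molecules of the two sides, in electronic energy at PBE0-D3(BJ)/def2-TZVP//B3LYP-D3(BJ)/def2-SVP in the gas phase. From B3LYP-D3(BJ)/def2-SVP to PBE0-D3(BJ)/def2-TZVP//B3LYP-D3(BJ)/def2-SVP the barrier, counted from the separated molecules, falls by 1.7 kcal/mol; both barriers are in electronic energy in the gas phase.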